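Notes for later, one step: `C[C:7]([CH:2]=[CH2:8])=[CH2:4].CN(C)C(=O)[C:1]#[C:3]C(F)(F)F>>CN(C)C(=O)[C:1]1=[C:3](C(F)(F)F)[CH2:8][CH:2]=[C:7](C)[CH2:4]1`.

First thought on seeing these structures: the forecaster reasoned that the triple bond should be strongly activated. The amide carbonyl on C1 should withdraw electrons by conjugation, which would make C3 the more electrophilic carbon. The trifluoromethyl group on C3 should withdraw inductively, and the forecaster took it to reinforce that polarization, which is probably mistaken: such a group usually makes the far carbon, here C1, electrophilic and so would oppose the amide's polarization. The forecaster assumed an ordinary electron-rich diene on the other side. The methyl group on C7 should raise the electron density at the adjacent end C4, and that end should be the more nucleophilic one. The forecaster judged the pairing of C4 with C1 to be an imperfect match, and it expected a somewhat elevated barrier from that. The linear carbons C1 and C3 would also have to bend considerably, and the forecaster thought that this should add to the barrier.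

For the geometry, the forecaster expected the bond to the more electrophilic carbon to be further advanced at the transition state. C8-C3 should then be the shorter forming bond, and C4-C1 should be the longer one. Both bonds would still be long next to a finished single bond, yet the two molecules should be clearly engaged and the triple bond should have begun to bend. The forecaster concluded that the transition state should be central on the path.

Now to the calculation.

The step drawn here, read from left to right, is a Diels-Alder reaction with an alkyne as the dienophile.

Turning an acyl group about its bond to the alkyne carbon can give more than one saddle point, and only one of them is given here, so its barrier is not shown to be the lowest; a check of eight reactions of amide, aldehyde, trifluoromethyl ketone and diester alkynes (b3lyp-d3bj with def2-svp, up to five starts each) found two to four, the two lowest about the same in height on six, close on two.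

Partner A is `[CH2:8]=[CH:2][C:7](=[CH2:4])C`, which bears C2, C4, C7 and C8, and partner B is `CN(C)C(=O)[C:1]#[C:3]C(F)(F)F`, which bears C1 and C3. Reading the drawing: C8 and C4 are the two methylene ends, C2 carries one hydrogen, and C7 carries the methyl group. Two new bonds form, C8-C3 and C4-C1, and they close a six-membered ring holding C1, C3, C8, C2, C7 and C4. C2-C7 rises to a double bond, while C8-C2 and C7-C4 drop to single bonds. The triple bond C3-C1 ends as a double bond of the ring, with the dimethylamide group on C1 and the trifluoromethyl group on C3. The path runs in one stage.

How high is the pass? The setting, unless another is named: electronic energy, ωB97M-V/def2-TZVP//B3LYP-D3(BJ)/def2-SVP, the gas phase, with a barrier measured from the separated molecules. One set of structures, the saddle point and the minima on both sides as optimised at B3LYP-D3(BJ)/def2-SVP, gives a barrier in electronic energy above the separated molecules in the gas phase of 8.9 kcal/mol at B3LYP-D3(BJ)/def2-SVP, 12.2 kcal/mol at M06-2X/6-31G(d), 7.9 kcal/mol at PBE0-D3(BJ)/def2-SVP, 13.1 kcal/mol at ωB97X-D/def2-SVP and 15.0 kcal/mol at ωB97M-V/def2-TZVP. The blind forecast of 22.0 kcal/mol for the barrier in electronic energy above the separated molecules at ωB97M-V/def2-TZVP//B3LYP-D3(BJ)/def2-SVP in the gas phase lies 7.0 kcal/mol over the calculated value.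

Across the whole step there is a -72.0 kcal/mol reaction energy in electronic energy between the separate, relaxed molecules of the two sides at ωB97M-V/def2-TZVP//B3LYP-D3(BJ)/def2-SVP in the gas phase.

What does a continuum medium do to the barrier? The barrier, counted from the separated molecules, moves by 0.2 kcal/mol on the way from the gas phase into the SMD (solvation model based on density) continuum model of acetonitrile, at B3LYP-D3(BJ)/def2-SVP, in electronic energy: the two values count as about the same. For toluene, the barrier, counted from the separated molecules, moves by 0.6 kcal/mol on the way from the gas phase into the SMD (solvation model based on density) continuum model of toluene, at B3LYP-D3(BJ)/def2-SVP, in electronic energy: the two values count as about the same.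

Next, the frontier orbitals of the separate molecules. The two levels to note are the HOMO of partner A at -6.4 eV at B3LYP-D3(BJ)/def2-SVP and the LUMO of partner B at -1.6 eV at B3LYP-D3(BJ)/def2-SVP. The gap from the HOMO of partner B to the LUMO of partner A at B3LYP-D3(BJ)/def2-SVP, 6.5 eV, is larger than the gap from the HOMO of partner A to the LUMO of partner B at B3LYP-D3(BJ)/def2-SVP, 4.8 eV.

What does it cost to bring each partner to its saddle-point shape? The electronic distortion energy of partner A at B3LYP-D3(BJ)/def2-SVP in the gas phase, 15.6 kcal/mol, is larger than that of partner B, 11.1 kcal/mol. The pair then has an electronic interaction energy of -17.7 kcal/mol between the two distorted partners at the transition state at B3LYP-D3(BJ)/def2-SVP in the gas phase.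

On to charge and bonding. Charges are IAO charges and bond orders are Wiberg bond orders in the IAO basis, at B3LYP-D3(BJ)/def2-SVP. Partner A has given up 0.17 e of charge at the transition state, and partner B has taken up 0.17 e of charge at the transition state.

Where do the two forming bonds stand at the saddle point? The optimised structure has C8-C3 measuring 2.26 Å at the transition state. The forecast of 2.15 Å for C8-C3 is 0.11 Å shorter than the calculated value and counts as a hit. For the other new bond, the same structure has C4-C1 measuring 2.40 Å. The forecast of 2.35 Å for C4-C1 is 0.05 Å shorter than the calculated value and counts as a hit. For comparison, the path closes with C8-C3 measuring 1.51 Å at the product end of the path and C4-C1 measuring 1.51 Å.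

And what of the bond orders? Read at the saddle point, the two new bonds show C8-C3 with a bond order of 0.29 at the transition state and C4-C1 with a bond order of 0.23. The bonds of the old diene chain carry C2-C7 with a bond order of 1.27, C8-C2 with a bond order of 1.59 and C7-C4 with a bond order of 1.58. The old triple bond stands as C3-C1 with a bond order of 2.43. C8-C3 stands at 28% of its change in bond order, and C4-C1 stands at 23% of its change in bond order. The two forming bonds have made 25% of their change in bond order on average. The blind forecast that the transition state would be central does not hold: the transition state is early.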